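How do I read this step from its drawing, atom by atom?

Take it slowly, and start with the drawing and the groups at its reacting atoms: `[CH:5]#[N+:6][O-:7].COC(=O)[C:9](Br)=[CH2:1]>>COC(=O)[C@:9]1(Br)[CH:5]=[N:6][O:7][CH2:1]1`. As drawn, from left to right, this step is a 1,3-dipolar cycloaddition of a nitrile oxide to an alkene. The nitrile oxide `[CH:5]#[N+:6][O-:7]` has one hydrogen on C5, a triple bond from C5 to N6, a positive formal charge on N6 and a negative formal charge on O7. The alkene `[CH2:1]=[C:9](Br)C(=O)OC` is a methyl ester: C9 bears a bromine atom and the ester group, and C1 is a methylene end with two hydrogens. On the other side stands `COC(=O)[C@:9]1(Br)[CH:5]=[N:6][O:7][CH2:1]1`, a ring of five atoms running C9, C5, N6, O7, C1 and back to C9, drawn with no formal charges. Two bonds form: C5-C9 joins the carbon end of the nitrile oxide to the alkene carbon that bears the bromine atom, and O7-C1 joins its oxygen end to the methylene end. No drawn bond is gone outright. C9-C1 drops to a single bond, and C5-N6, a triple bond on the left, is a double bond on the right. C9 now carries four different groups, namely the bromine atom, the ester group, C5 and C1, and the product is drawn with one defined configuration at C9.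

The comparison is of electronic energies in the gas phase; by reaction energy is meant the difference between the separate, relaxed molecules of the two sides; both levels are run on one set of geometries, from B3LYP-D3(BJ)/def2-SVP. This step's reaction energy is -41.6 kcal/mol at B3LYP-D3(BJ)/def2-SVP and -38.2 kcal/mol at B3LYP-D3(BJ)/def2-TZVP, a shift of +3.4 kcal/mol. Within the class, over 1,539 counted steps, shifts run from +3.3 kcal/mol to +5.6 kcal/mol in eight cases of ten, with a median of +4.4 kcal/mol; this step is among those counted and lies inside that span. On a further step of the class, the class's rule gives that step's reaction energy at B3LYP-D3(BJ)/def2-TZVP as the one at B3LYP-D3(BJ)/def2-SVP plus 4.4 kcal/mol; 1.2 kcal/mol is the margin (how far that span reaches from its median); the margin tells how well the one level can stand in for the other in this class, not how accurate either is. For this step the rule yields -41.6 kcal/mol plus 4.4 kcal/mol, that is -37.2 kcal/mol; the value computed at B3LYP-D3(BJ)/def2-TZVP is -38.2 kcal/mol; the difference, 1.0 kcal/mol, is inside the margin.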